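What did the forecaster have to go on? Only the drawn structures, the bonds that change, and the level and medium of the calculation that was to come. It saw no length, no bond order and no energy.

What do the structures say? The reactant is `C=[C:3](OC)[O:7][CH2:4][NH2:6]`. C3 carries a terminal methylene group, a methoxy group and O7. O7 is bonded to C4, and C4 bears the amino nitrogen N6. The products are `[O:7]=[CH2:4]` and `C=[C:3](OC)[NH2:6]`. Set side by side, the two drawings show that C3-N6 forms, that C3-O7 breaks and that C4-N6 breaks. O7 and C4 are joined by a single bond in the reactant and by a double bond in the product. The four reacting atoms C3, O7, C4 and N6 make up a ring of four atoms at the transition state.

How did the forecaster get from there to a barrier? The forecaster reasoned that the lone pair on N6 could attack C3 with some stabilisation. It thought that the methoxy oxygen would help O7 to leave C3, and that the growing carbonyl group would help N6 to leave C4. Against this help, the forecaster argued that an exchange among four centres should suffer from poor orbital overlap in so small a ring. The barrier was therefore expected to lie above that of a well-aligned pericyclic step.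

And how did it arrive at the look of the transition state? The forecaster reasoned that the bonds lost and the bonds made would roughly balance in energy. From that balance it expected a transition state of roughly symmetric build, central in position. The forming C3-N6 and the breaking C3-O7 should then be stretched to one and the same length.

The energies are electronic energies at B3LYP-D3/TZVP in the gas phase, each side as the set optimised it, each molecule on its own: the energies and the saddle point come from the RGD1 data set, which assigned the saddle point to this reaction with a trained classifier and reports no path followed from it at a DFT level. Ours are the bond orders (Wiberg, IAO basis) and the IAO charges, at B3LYP-D3(BJ)/def2-SVP on the set's geometries.

How long is the new bond at the saddle point? The optimised structure has C3-N6 at 1.70 Å at the transition state. On that distance: the forecast of 1.95 Å for C3-N6 was 0.25 Å too long.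

And the bond from C3 to the departing oxygen? The same structure shows C3-O7 at 1.80 Å. The forecast of 1.95 Å for C3-O7 was 0.15 Å too long, which counts as a hit.

What of the third bond, on which no length had been ventured? The geometry has C4-N6 at 1.51 Å, and with it goes a bond order of 0.90 for C4-N6. Set against the other breaking bond, the bond order of C4-N6 at the transition state, 0.90, is larger than that of C3-O7, 0.48.

How far has each bond come in bond order? For the two bonds at C3: C3-N6 stands at 56% of its change in bond order at the transition state, and C3-O7 stands at 53% of its change in bond order. For the bond at C4, C4-N6 stands at 14% of its change in bond order. At the transition state, C3-N6 is further along than C4-N6, and at the transition state, C3-O7 is further along than C4-N6. The carbon-oxygen bond that remains has a bond order of 1.08 for C4-O7 at the transition state. Across the set, the three forming and breaking bonds have made 41% of their change in bond order on average, and the calculation assigns a synchronicity of 0.67 at the transition state.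

Where does that place the saddle point? The blind forecast that the transition state would be central holds: the saddle point is central.

How do the two sides stand in energy? Between reactant and products the calculation finds a reaction energy that comes to 12.3 kcal/mol. At this level, with the products taken separately, the reaction is more uphill than the rough balance that the forecaster expected. For the way back there is a 46.9 kcal/mol reverse barrier above the separate products.

How high is the forward climb? The computed answer is a 59.2 kcal/mol barrier above the reactant. As to this height, the blind forecast of 40.0 kcal/mol for the barrier was 19.2 kcal/mol too low.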